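A: The problem: for `[H]/N=[C:7](/N)[NH:3][C:4](=O)[C:9]#C>>[H]/N=[C:7](/N)[C:9]#C.O=[C:4]=[NH:3]`, how high is the barrier above the reactant, and what are the lengths of C7-C9, C4-C9 and N3-C7 at the transition state? The answer is wanted in the following convention.

The saddle point and the energies are the RGD1 data set's: electronic energies at B3LYP-D3/TZVP in the gas phase, each side as the set optimised it, each molecule on its own. The set assigned the saddle point to this reaction with a trained classifier and reports no path followed from it at a DFT level. Bond orders (Wiberg, IAO basis) and IAO charges are ours, at B3LYP-D3(BJ)/def2-SVP on the set's geometries.

B: Read the structures for me. Which bonds change?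

A: In the reactant N3 links the guanidine carbon C7 to the carbonyl carbon C4, and C4 carries the alkyne carbon C9. In the products C9 sits on C7, and N3 stays with C4 and its oxygen as a separate molecule. So C7-C9 forms, while C4-C9 breaks and N3-C7 breaks.

B: What kind of transition state does that ask for?

A: C7, N3, C4 and C9 close a ring of four atoms there.

B: How long are the three bonds in that ring?

A: The optimised saddle point has lengths of 1.95 Å for C7-C9 and 1.57 Å for C4-C9 and 2.40 Å for N3-C7 at the transition state.

B: Which of the two breaking bonds has changed further?

A: By bond order, at the transition state, N3-C7 is further along than C4-C9; N3-C7 stands at 88% of its change in bond order at the transition state, and C4-C9 stands at 21% of its change in bond order.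

B: And the new bond?

A: C7-C9 stands at 36% of its change in bond order.

B: How high is the climb?

A: The calculation gives a barrier above the reactant that comes to 79.7 kcal/mol.

B: And the balance between the two sides?

A: It comes out as a 16.8 kcal/mol reaction energy.

B: The way back?

A: That direction has a reverse barrier above the separate products that comes to 63.0 kcal/mol.

Answer: a barrier of 79.7 kcal/mol above the reactant at B3LYP-D3/TZVP; C7-C9 at 1.95 Å and C4-C9 at 1.57 Å and N3-C7 at 2.40 Å at the transition state.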